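How high is the barrier for `c1c(C2OCCO2)[c:2]([O:8][CH2:9][CH:5]=[CH2:3])[cH:7][cH:4][cH:10]1>>C1=C(C2OCCO2)[C:2](=[O:8])[C@H:7]([CH2:3][CH:5]=[CH2:9])[CH:4]=[CH:10]1`, and what does its transition state look like?

The forecaster's first thought on seeing these structures was that the allyl group would move in one concerted shift from the phenolic oxygen to the free ortho carbon C7. Let us read the drawing slowly. O8 is bonded to the ring carbon C2 and to the methylene carbon C9, C9 is bonded to C5, and C5 is double-bonded to the end carbon C3. C7 is the ring carbon next to C2 that bears a hydrogen, and the ring carbon on the other side of C2 carries the cyclic acetal. Going from left to right, C7-C3 forms and O8-C9 breaks. C2-O8 rises to a double bond, C9-C5 rises to a double bond, and C5-C3 drops to a single bond. C7 ends up bearing both a hydrogen and the allyl chain, so the six-membered carbon ring of the product is no longer a benzene ring. As drawn, from left to right, this step is a Claisen-type [3,3]-sigmatropic rearrangement of an allyl vinyl or allyl aryl ether, sulfide or amine. The six atoms C7, C2, O8, C9, C5 and C3 make up the ring in which the bonds form and break, and at the saddle point they lie roughly as in the boat form of cyclohexane.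

Now follow the reasoning toward a barrier, one cost at a time. The forecaster reasoned that giving up the benzene ring would be costly and would make the step endothermic. It argued that the boat arrangement would add to the cost through eclipsing of the allyl and aryl pi systems. The acetal group was expected to have small effect on the barrier because it stands on no reacting atom. The forecaster inferred a single figure for the barrier from these costs.

For the geometry the forecaster pictured a fairly synchronous shift with a dissociative lean. It expected O8-C9 to be considerably stretched, and it expected C7-C3 to be still long. It reasoned that the endothermic loss of the ring would pull the transition state past the midpoint in energy terms. It thought the bond lengths would be intermediate, and it concluded that the transition state would be central.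

Now we turn to the calculation, and we take the energies first. The setting, unless another is named: electronic energy, ωB97M-V/def2-TZVP//B3LYP-D3(BJ)/def2-SVP, the gas phase, with a barrier measured from the minimum at the reactant end of the path. The surrounding medium deserves a glance before the height itself. Two models of the polar medium give this: the barrier, counted from the reactant at its lowest located minimum, falls by 1.7 kcal/mol on the way from the gas phase into a conductor-like polarizable continuum model of acetonitrile, at B3LYP-D3(BJ)/def2-SVP, in electronic energy, and the barrier, counted from the reactant at its lowest located minimum, falls by 1.1 kcal/mol on the way from the gas phase into the SMD (solvation model based on density) continuum model of acetonitrile, at B3LYP-D3(BJ)/def2-SVP, in electronic energy. For the two models of the nonpolar medium, the barrier, counted from the reactant at its lowest located minimum, moves by 0.9 kcal/mol on the way from the gas phase into a conductor-like polarizable continuum model of toluene, at B3LYP-D3(BJ)/def2-SVP, in electronic energy: the two values count as about the same; the barrier, counted from the reactant at its lowest located minimum, moves by 0.6 kcal/mol on the way from the gas phase into the SMD (solvation model based on density) continuum model of toluene, at B3LYP-D3(BJ)/def2-SVP, in electronic energy: the two values count as about the same. For the height itself, the barrier in electronic energy above the minimum at the reactant end of the path in the gas phase, always with the saddle point and the minima on both sides as optimised at B3LYP-D3(BJ)/def2-SVP, comes to 34.8 kcal/mol at B3LYP-D3(BJ)/def2-SVP, 33.6 kcal/mol at B3LYP-D3(BJ)/6-31G(d), 38.6 kcal/mol at PBE0-D3(BJ)/def2-SVP, 37.1 kcal/mol at PBE0-D3(BJ)/def2-TZVP and 42.2 kcal/mol at ωB97M-V/def2-TZVP. The blind forecast of 36.0 kcal/mol for the barrier in electronic energy above the minimum at the reactant end of the path at ωB97M-V/def2-TZVP//B3LYP-D3(BJ)/def2-SVP in the gas phase was 6.2 kcal/mol too low. The step carries a reaction energy that comes to 9.0 kcal/mol in electronic energy between the minima at the two ends of the path at ωB97M-V/def2-TZVP//B3LYP-D3(BJ)/def2-SVP in the gas phase.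

Next comes the geometry of the saddle point, one bond at a time. The breaking bond starts from an O8-C9 distance of 1.42 Å at the reactant end of the path, and the saddle point has an O8-C9 distance of 2.25 Å at the transition state. The forecast of 2.05 Å for O8-C9 was 0.20 Å too short. For the forming bond, the far end of the path has a C7-C3 distance of 1.57 Å at the product end of the path, and the saddle point has a C7-C3 distance of 2.27 Å at the transition state. The forecast of 2.30 Å for C7-C3 was 0.03 Å too long, which counts as a hit.

Lengths alone leave open how far each bond has come, so we need a second scale. Here the bond orders are of Wiberg's kind, in the IAO basis and the charges are IAO charges, at B3LYP-D3(BJ)/def2-SVP. Take the charges at the two atoms of the breaking bond. The calculation pairs -0.35 e on O8 at the reactant end of the path with -0.47 e on O8 at the transition state. Beside them stand -0.04 e on C9 at the reactant end of the path and -0.16 e on C9 at the transition state. The saddle point itself has C7-C3 with a bond order of 0.34 and O8-C9 with a bond order of 0.22. Around the ring of the shift stand C2-O8 with a bond order of 1.49, C9-C5 with a bond order of 1.55 and C5-C3 with a bond order of 1.42. In the carbon ring we find C7-C2 with a bond order of 1.17, C7-C4 with a bond order of 1.27 and C4-C10 with a bond order of 1.57. Measured as progress, C7-C3 stands at 37% of its change in bond order, and O8-C9 stands at 76% of its change in bond order. On average the two forming and breaking bonds stand at 57% of their change in bond order. At the transition state, O8-C9 is further along than C7-C3, and along the path O8-C9 changes before C7-C3. Along the path the bonds change in one stage. On the position of the saddle point along the path, the blind forecast that the transition state would be central holds: this is a central transition state.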